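What sits on the reacting atoms in `CC(=O)/[CH:8]=[N+:5](/C)[O-:2].CC(=O)N(C)[CH:3]=[CH2:1]>>CC(=O)N(C)[C@H:3]1[O:2][N:5](C)[C@H:8](C(C)=O)[CH2:1]1`? C8 carries an acetyl group and is double-bonded to N5. N5 holds a methyl group and O2, with a formal plus charge on N5 and a formal minus charge on O2. C3 carries an amide nitrogen bearing a methyl group and an acetyl group, while C1 is a methylene end. As drawn, from left to right, this step is a 1,3-dipolar cycloaddition of a nitrone to an alkene. Two bonds form, C8-C1 and O2-C3, and the product holds a five-membered ring. C8-N5 drops to a single bond, and C1-C3 drops to a single bond.

What could be said from the drawing alone? From the structures one would expect the acetyl group on C8 and the nitrogen on C3 to lower the barrier somewhat. The forecaster reasoned that the amide carbonyl would weaken the donation from that nitrogen. For the reaction energy, the forecaster argued that two pi bonds becoming two sigma bonds should release energy strongly, and it expected lost conjugation in both partners to reduce the gain.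

Which barrier, though, and counted from what? Unless something else is named, barriers are counted from the separated molecules and given in electronic energy, in the gas phase, at ωB97M-V/def2-TZVP//B3LYP-D3(BJ)/def2-SVP. The saddle point in question is endo, with the carbonyl of the acetyl group on C8 s-trans to the C8-N5 bond, and its reacting atoms form a ring of five. For that saddle point the calculation finds a barrier that comes to 13.7 kcal/mol in electronic energy above the separated molecules at ωB97M-V/def2-TZVP//B3LYP-D3(BJ)/def2-SVP in the gas phase. Concerning its height, the blind forecast of 15.0 kcal/mol for the barrier in electronic energy above the separated molecules at ωB97M-V/def2-TZVP//B3LYP-D3(BJ)/def2-SVP in the gas phase lies 1.3 kcal/mol over the calculated value and counts as a hit.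

Is the bare electronic energy all that has to be known? Zero-point energy is the vibrational energy that a molecule keeps even in its lowest state. With that term in place the climb comes to a barrier that comes to 14.8 kcal/mol in electronic energy with zero-point energy above the separated molecules at ωB97M-V/def2-TZVP//B3LYP-D3(BJ)/def2-SVP in the gas phase. Enthalpy brings a barrier that comes to 14.2 kcal/mol in enthalpy above the separated molecules at ωB97M-V/def2-TZVP//B3LYP-D3(BJ)/def2-SVP in the gas phase. What does free energy do? The harmonic treatment yields a barrier that comes to 28.1 kcal/mol in free energy (harmonic, 1 atm) above the separated molecules at ωB97M-V/def2-TZVP//B3LYP-D3(BJ)/def2-SVP in the gas phase. And the low modes? Their treatment yields a barrier that comes to 28.9 kcal/mol in free energy (low modes after Grimme, 1 atm) above the separated molecules at ωB97M-V/def2-TZVP//B3LYP-D3(BJ)/def2-SVP in the gas phase. What of the standard state? The harmonic route now gives a barrier that comes to 26.2 kcal/mol in free energy (harmonic, 1 M) above the separated molecules at ωB97M-V/def2-TZVP//B3LYP-D3(BJ)/def2-SVP in the gas phase. The low-mode route gives a barrier that comes to 27.0 kcal/mol in free energy (low modes after Grimme, 1 M) above the separated molecules at ωB97M-V/def2-TZVP//B3LYP-D3(BJ)/def2-SVP in the gas phase.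

Does the count have to begin at the separated molecules? The two partners also form a complex, a minimum at the reactant end of the path. From there the calculation has a barrier that comes to 23.9 kcal/mol in electronic energy above the complex of the two partners at ωB97M-V/def2-TZVP//B3LYP-D3(BJ)/def2-SVP in the gas phase. The free-energy count from that complex gives a barrier that comes to 25.7 kcal/mol in free energy (harmonic, 1 M) above the complex of the two partners at ωB97M-V/def2-TZVP//B3LYP-D3(BJ)/def2-SVP in the gas phase.

Where does the step lead? The step shows a -21.1 kcal/mol reaction energy in electronic energy between the minima at the two ends of the path at ωB97M-V/def2-TZVP//B3LYP-D3(BJ)/def2-SVP in the gas phase. The same path shows a -11.4 kcal/mol reaction energy in electronic energy between the minima at the two ends of the path at B3LYP-D3(BJ)/def2-SVP in the gas phase. The two sides show a -31.3 kcal/mol reaction energy in electronic energy between the separate, relaxed molecules of the two sides at ωB97M-V/def2-TZVP//B3LYP-D3(BJ)/def2-SVP in the gas phase. The blind forecast of -25.0 kcal/mol for the reaction energy in electronic energy between the separate, relaxed molecules of the two sides at ωB97M-V/def2-TZVP//B3LYP-D3(BJ)/def2-SVP in the gas phase lies 6.3 kcal/mol over the calculated value.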